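The question is which bonds change in `COC[CH2:6][OH:5].C1CC[C:9](=[O:2])C1>>COC[CH:6]=[O:5].C1CC[CH:9]([OH:2])C1`, and how high the barrier of this step is. In the open-chain molecule, the carbon C6 carries the hydroxyl oxygen O5, the hydrogen H6, one further hydrogen and a methylene carbon. That methylene carbon carries the methoxy group. O5 bears H5, and the methoxy oxygen bears no hydrogen. The second molecule is cyclopentanone, a ring of five carbons. Its carbonyl carbon C9 is double-bonded to O2 and has a methylene carbon of the ring on each side. Neither C9 nor O2 bears a hydrogen on the left of the arrow. As drawn, from left to right, this step is an uncatalysed transfer of two hydrogens from an alcohol to a carbonyl group.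

The two hydrogens start on different atoms of the alcohol, H6 on carbon and H5 on oxygen, and they end on different atoms of the ketone. Two bonds break and two form, and all four are bonds to hydrogen. H6-C6 breaks and H6-C9 forms, so the hydrogen on the alcohol carbon ends on the carbonyl carbon. O5-H5 breaks and H5-O2 forms, so the hydroxyl hydrogen ends on the carbonyl oxygen. C6-O5 rises to a double bond, and C9-O2 drops to a single bond. No carbon-carbon bond forms or breaks as drawn, and the methoxy group is untouched by any of these changes. New in the products are an aldehyde group at C6, which still bears its one further hydrogen, and, in the intact ring of cyclopentanol, a C9 that bears H6 and the hydroxyl group made of O2 and the former H5.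

Counted from the separated molecules; in this class two molecules meet at the saddle point; all at B3LYP-D3(BJ)/def2-SVP, geometries and harmonic frequencies too, as ideal gases at 298.15 K and 1 atm each. A Gibbs free energy of activation adds to the electronic barrier the changes in zero-point energy, thermal enthalpy and, times minus the temperature, entropy. 23.6 kcal/mol in electronic energy, 32.4 kcal/mol in free energy: a correction of +8.8 kcal/mol. By itself the entropy term is +12.2 kcal/mol: two molecules that moved freely are one unit at the saddle point, and that motion is now vibration. Four in five of 91 counted reactions of the class show a correction from +8.9 kcal/mol to +10.4 kcal/mol, median +9.7 kcal/mol; here it lies under that range. Adding 9.7 kcal/mol to the electronic barrier of each of these reactions gave the one in free energy to within 0.8 kcal/mol in at least four cases in five: the margin to keep. 23.6 kcal/mol plus 9.7 kcal/mol makes 33.3 kcal/mol; computed: 32.4 kcal/mol; the gap, 0.9 kcal/mol, lies outside the margin. On the same geometries the more reliable ωB97M-V/def2-TZVP gives this step an electronic barrier of 32.5 kcal/mol.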